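I start with the drawn atoms. `C[C:5]#[N+:9][S-:6]` is a short chain. C5 carries a methyl group, N9 sits next to it with the formal positive charge, and S6 is the end atom with the formal negative charge. `[CH2:8]=[C:7](SC)C(=O)OC` has one carbon-carbon double bond. C7 carries the ester group and the methylthio group. C8 is a bare methylene end. One partner has a substituted end and an open end. The other has a carbon end and a sulfur end. I can pair them in two ways, and I write both down.

Path one is the substituted carbon at carbon: `C[C:5]#[N+:9][S-:6].COC(=O)[C:7](SC)=[CH2:8]>>COC(=O)[C@@:7]1(SC)[C:5](C)=[N:9][S:6][CH2:8]1`. Here C5-C7 forms and S6-C8 forms. Path two is the substituted carbon at sulfur: `C[C:5]#[N+:9][S-:6].COC(=O)[C:7](SC)=[CH2:8]>>COC(=O)[C@@:7]1(SC)[S:6][N:9]=[C:5](C)[CH2:8]1`. Here C5-C8 forms and S6-C7 forms. Each product, `COC(=O)[C@:7]1(SC)[CH2:8][S:6][N:9]=[C:5]1C` on one side and `COC(=O)[C@:7]1(SC)[CH2:8][C:5](C)=[N:9][S:6]1` on the other, holds a five-membered ring. The rest is shared. C7-C8 drops to a single bond on both paths. C5-N9 is drawn triple on the left and double on the right, on both paths. In both transition states the ester carbonyl group is s-trans to the reacting C7-C8 double bond. Which end bonds to C7, C5 or S6? That is the whole question.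

What would a forecaster make of this from the structures alone? The forecaster reasoned that C5 closing onto C7 would gather the methyl group, the ester group and the methylthio group around one new bond. It reasoned that the long soft bond from S6 to C7 would tolerate such company better. The forecaster argued that the methylthio group would build up electron density at C8. That density should pair with the electrophilic C5. The forecaster thought that the nucleophilic S6 would be comfortable on the carbon with the ester group. The forecaster expected that the path with the substituted carbon at sulfur would have the lower barrier. It also guessed a size for the gap between the two barriers.

Energies are given in electronic energy at ωB97M-V/def2-TZVP//B3LYP-D3(BJ)/def2-SVP in the gas phase, unless something else is named, and a barrier is counted from the separated molecules. The blind forecast that the substituted carbon at sulfur path would have the lower barrier does not hold: the barrier in electronic energy above the separated molecules at ωB97M-V/def2-TZVP//B3LYP-D3(BJ)/def2-SVP in the gas phase on the substituted carbon at sulfur path, 4.9 kcal/mol, is higher than that on the substituted carbon at carbon path, 1.9 kcal/mol. On the size of the gap, the blind forecast of 3.0 kcal/mol for the gap by which the substituted carbon at sulfur path would lie below the other, both barriers taken in electronic energy above the separated molecules at ωB97M-V/def2-TZVP//B3LYP-D3(BJ)/def2-SVP in the gas phase, came out 6.0 kcal/mol too large.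

Now the geometry. I want to see each transition state for myself. I take the path that joins C5 to C7. Its saddle point shows 2.33 Å for C5-C7 and 2.45 Å for S6-C8 at the transition state of the substituted carbon at carbon path. Then I take the path that joins C5 to C8. Its saddle point shows 2.18 Å for C5-C8 and 3.07 Å for S6-C7 at the transition state of the substituted carbon at sulfur path.

I put the two barriers side by side, and the barrier in electronic energy above the separated molecules at ωB97M-V/def2-TZVP//B3LYP-D3(BJ)/def2-SVP in the gas phase of the substituted carbon at sulfur path lies 3.0 kcal/mol above that of the substituted carbon at carbon path. At ωB97M-V/def2-TZVP in gas phase, the substituted carbon at carbon path is favoured over the substituted carbon at sulfur path, of the paths computed. The levels tried split on this, and only part of them name the same path. I check the geometry's own level too, and the barrier in electronic energy above the separated molecules at B3LYP-D3(BJ)/def2-SVP in the gas phase on the substituted carbon at carbon path, -1.9 kcal/mol, and that on the substituted carbon at sulfur path, -2.5 kcal/mol, are about the same. Next I look at the products. The reaction energy in electronic energy between the separate, relaxed molecules of the two sides at ωB97M-V/def2-TZVP//B3LYP-D3(BJ)/def2-SVP in the gas phase on the substituted carbon at sulfur path, -50.7 kcal/mol, is lower than that on the substituted carbon at carbon path, -49.0 kcal/mol.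

Now I ask what sets the two transition states apart. The bond orders are of Wiberg's kind, in the IAO basis and the charges are IAO charges, at B3LYP-D3(BJ)/def2-SVP. The transition state is early in both paths. I turn to the sulfur end, and the charge on S6 at the transition state of the substituted carbon at carbon path, 0.09 e, is more positive than that at the transition state of the substituted carbon at sulfur path, -0.03 e. Does the charge on S6 at the transition state go along with the barrier here? In this pair the lower barrier in electronic energy above the separated molecules at ωB97M-V/def2-TZVP//B3LYP-D3(BJ)/def2-SVP in the gas phase goes with the more positive charge on S6 at the transition state.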